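`[CH3:7][CH3:2].N[C:6](N)=[N:3]O`

Which bonds have to be made and broken among H7, H2, C2, C7, C6 and N3 in `[CH3:7][CH3:2].N[C:6](N)=[N:3]O>>[CH2:7]=[CH2:2].N[CH:6](N)[NH:3]O`?

The steps classed with this one are steps that start from two molecules, taken from a public data set and computed anew; they share one pattern of bonds with it: a carbon-hydrogen bond forms, a hydrogen-nitrogen bond forms, two carbon-hydrogen bonds break, a carbon-carbon single bond becomes a double bond and a carbon-nitrogen double bond becomes a single bond. For the class it counts which bonds change and which of them share an atom, nothing else in the molecules; no member has more than 9 non-hydrogen atoms.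

What are the two starting molecules? One is ethane: C7 and C2 are joined by a single bond, and each carbon carries three hydrogens, H7 among those on C7 and H2 among those on C2. The other is hydroxyguanidine: C6 carries two amino groups and a double bond to N3, and N3 carries a hydroxyl group.

Where do the two hydrogens go? C7-H7 breaks and H7-C6 forms, which moves H7 from ethane onto the carbon of the other molecule. C2-H2 breaks and H2-N3 forms, which moves H2 onto the nitrogen.

What do the reacting atoms form at the saddle point? They form a ring of six atoms, with H7 linking C7 to C6 and H2 linking C2 to N3.

What is new in the products? One product is ethene, in which C2-C7 rises to a double bond. In the other, C6-N3 drops to a single bond; C6 now bears two amino groups and the former H7, and N3 bears the former H2 beside its hydroxyl group.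

Geometries from B3LYP-D3(BJ)/def2-SVP; on them electronic energies in the gas phase, barriers from the separated molecules.

Between B3LYP/def2-SVP and B3LYP-D3(BJ)/def2-SVP this step's barrier moves by -5.4 kcal/mol: from 68.5 kcal/mol to 63.1 kcal/mol. Eight of ten of the 54 steps of its class computed alike show a move between -6.6 kcal/mol and -4.8 kcal/mol, with a median of -5.8 kcal/mol: this step lies inside that span.

For a next step of this class computed alike, add the class's median to its barrier at B3LYP/def2-SVP and allow 1.0 kcal/mol either way for the barrier at B3LYP-D3(BJ)/def2-SVP: in the class itself that held for eight of ten or more of the steps. 5.4 kcal/mol is this step's miss with nothing added, 0.4 kcal/mol its miss with the median added (68.5 kcal/mol gives 62.7 kcal/mol, against 63.1 kcal/mol at B3LYP-D3(BJ)/def2-SVP); the second is within the allowance. This step belongs to the 54 steps counted.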